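`N#C[C:3]1=[C:9](c2cc(F)cc(F)c2)[C@@H:2]2O[C@H:7]1[CH:4]=[CH:6]2`

Which bonds are made and which are broken at C2, C3, C7 and C9 in this step, `N#C[C:3]1=[C:9](c2cc(F)cc(F)c2)[C@@H:2]2O[C@H:7]1[CH:4]=[CH:6]2>>N#C[C:3]#[C:9]c1cc(F)cc(F)c1.o1[cH:2][cH:6][cH:4][cH:7]1`?

The step drawn here, read from left to right, is a retro-Diels-Alder loss of an alkyne from a 7-oxanorbornadiene to a furan.

Two bonds break, C2-C9 and C7-C3, and no pair of atoms that is unbonded on the left becomes bonded on the right. What is made are multiple bonds between atoms already joined. C3-C9, drawn double in the reactant, rises to a triple bond. C2-C6 rises to a double bond, C4-C7 rises to a double bond, and C6-C4 drops to a single bond.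

On the left stands one molecule, `N#CC1=C(c2cc(F)cc(F)c2)[C@H]2C=C[C@@H]1O2`. It is a bicycle: a six-membered carbon ring with two double bonds, spanned by one oxygen bridge. On the right stand two molecules, the alkyne `N#CC#Cc1cc(F)cc(F)c1` and furan `c1ccoc1`, a five-membered ring of four carbons and one oxygen.

C3 carries the cyano group, and C9 carries a phenyl ring with two fluorine atoms, both meta to C9. C2, C4, C6 and C7 each carry one hydrogen atom, and the oxygen joins C2 to C7. On the product side, C3 and C9 are the two alkyne carbons, and C2, C6, C4 and C7 are the four furan carbons.

Geometries, harmonic frequencies and energies are all computed at B3LYP-D3(BJ)/def2-SVP in the gas phase; the two reaction energies told here are taken between the separate, relaxed molecules of the two sides, as the product side's energy less the reactant side's; throughout this class one molecule becomes two. This step's reaction energy: 14.3 kcal/mol in electronic energy, 11.3 kcal/mol with zero-point energy; the correction is -3.0 kcal/mol. Zero-point energy is what vibrations hold even at absolute zero; two molecules made from one have fewer vibrations together than the one had. Across all classes, over 8,144 computed steps in which one molecule becomes two (none larger than 24 non-hydrogen atoms), the median correction is -3.8 kcal/mol, four in five from -5.0 kcal/mol to -2.4 kcal/mol; without a class to go by, the estimate is the electronic reaction energy less 3.8 kcal/mol, give or take 1.4 kcal/mol. Narrowed to this class (242 counted steps) the median correction is -3.8 kcal/mol and four in five fall between -4.4 kcal/mol and -3.0 kcal/mol; this step lies at the upper end of that range. The reaction energy with zero-point energy of a further step of this class is estimated by its electronic reaction energy less 3.8 kcal/mol, the margin being 0.8 kcal/mol (how far that range reaches from its median); a margin here is on the correction alone, not on the reaction energy's own accuracy. On this step the coarser rule gives 10.5 kcal/mol against 11.3 kcal/mol computed: 0.8 kcal/mol apart, inside the coarser rule's margin of 1.4 kcal/mol. With the class known, 14.3 kcal/mol less 3.8 kcal/mol comes to 10.5 kcal/mol, which leaves 0.8 kcal/mol to the computed 11.3 kcal/mol, inside the class's margin of 0.8 kcal/mol; here the two rules come equally near.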